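`CCC[C:4]#[N+:8][S-:9].C[C:1](CC#N)=[CH2:6]`

The question is what happens to this ring-forming step when one methyl group on C1 of the alkene is exchanged for a cyanomethyl group.

Both reactions share one partner, `CCC[C:4]#[N+:8][S-:9]`, which has a propyl chain on C4 and then N8 and S9 in a row. Both also share the core of the alkene: a methylene end, C6, joined by a double bond to C1, with one methyl group on C1 that stays in place. The reactions as drawn are `CCC[C:4]#[N+:8][S-:9].C[C:1](CC#N)=[CH2:6]>>CCC[C:4]1=[N:8][S:9][C@@:1](C)(CC#N)[CH2:6]1` for the cyanomethyl member and `CCC[C:4]#[N+:8][S-:9].C[C:1](C)=[CH2:6]>>CCC[C:4]1=[N:8][S:9][C:1](C)(C)[CH2:6]1` for the methyl member. In each, two bonds form, C4-C6 and S9-C1, C4-N8 goes from a triple to a double bond, and C6-C1 drops to a single bond. The product in both is a five-membered ring.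

The only difference is the second group on C1: a methyl group in one member, a cyanomethyl group in the other. It therefore sits directly on an atom that gains a bond, and its cyano group is attached through one methylene carbon. Three questions are open. How high is each barrier? How far has each new bond come at the transition state? Where does each step end?

For the barriers, energies are given in electronic energy at ωB97M-V/def2-TZVP//B3LYP-D3(BJ)/def2-SVP in the gas phase, unless something else is named, and a barrier is counted from the separated molecules. In the calculation, going from the methyl member to the cyanomethyl member lowers the barrier in electronic energy above the separated molecules at ωB97M-V/def2-TZVP//B3LYP-D3(BJ)/def2-SVP in the gas phase by 2.4 kcal/mol, from 11.4 kcal/mol to 9.0 kcal/mol.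

Now the transition states. The bond to ask about is S9-C1, formed at the atom that carries the group. Then comes C4-C6, formed at the other end of the alkene. Bond orders are Wiberg bond orders in the IAO basis, at B3LYP-D3(BJ)/def2-SVP. For these two bonds and for how evenly they change, the two members are about the same in the mean share of their change in bond order that the two forming bonds have made, the share of its change in bond order that C4-C6 has made, the share of its change in bond order that S9-C1 has made and the synchronicity, all at the transition state. As for the place on the path, the transition state is early in both members.

At the end of each path stands the closed ring, and the reaction energy in electronic energy between the separate, relaxed molecules of the two sides at ωB97M-V/def2-TZVP//B3LYP-D3(BJ)/def2-SVP in the gas phase for the methyl member, -49.1 kcal/mol, is higher than that for the cyanomethyl member, -50.7 kcal/mol.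

A second view of the two barriers closes the answer: the barrier in electronic energy above the separated molecules at B3LYP-D3(BJ)/def2-SVP in the gas phase for the cyanomethyl member, 3.0 kcal/mol, is lower than that for the methyl member, 6.0 kcal/mol.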